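`C/[CH:4]=[N+:9](/C)[O-:8].COC(C[C:3]#[CH:2])OC`

Two bonds have to be made, C4-C2 and O8-C3, and none has to be broken outright, in the reaction `C/[CH:4]=[N+:9](/C)[O-:8].COC(C[C:3]#[CH:2])OC>>COC(C[C:3]1=[CH:2][C@H:4](C)[N:9](C)[O:8]1)OC`. C4-N9 drops to a single bond, and C2-C3 drops to a double bond. The step drawn here, read from left to right, is a 1,3-dipolar cycloaddition of a nitrone to an alkyne.

In the nitrone, C4 carries a methyl group and a hydrogen and is doubly bonded to N9. N9 carries another methyl group and the positive charge, and O8, bonded to N9, carries the negative charge. In the alkyne, C2 is the end carbon with its hydrogen, and C3 carries a methylene group that leads to a carbon with two methoxy groups. Joining C4 to C2 and O8 to C3 closes a ring of five atoms: C2, C3, O8, N9 and C4. In that ring N9 and O8 have lost their formal charges, and C4 is a stereocentre that keeps its methyl group. The methylene group and the two methoxy groups stand outside the ring.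

The task now is to follow the path from these two partners to that ring. The setting, unless another is named: electronic energy, B3LYP-D3(BJ)/def2-SVP, the gas phase, with a barrier measured from the complex of the two partners. Bond orders are Wiberg bond orders in the IAO basis and charges are IAO charges. Where do C4 and C2, and O8 and C3, stand on the climb? 25% of the way along the stretch of the path in which the bonds change, the electronic energy at B3LYP-D3(BJ)/def2-SVP in the gas phase lies 15.1 kcal/mol above the complex of the two partners; C4-C2 measures 2.32 Å (bond order 0.20), O8-C3 measures 2.30 Å (0.17).

The next matter is the top of the climb. Where does the transition state lie? The transition state lies at 37% of the stretch of the path in which the bonds change.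

That place on the path has a height. How high is it? The calculation gives a barrier of 16.8 kcal/mol at B3LYP-D3(BJ)/def2-SVP in the gas phase, in electronic energy, above the complex of the two partners, and beside it stands a barrier of 20.0 kcal/mol at ωB97M-V/def2-TZVP//B3LYP-D3(BJ)/def2-SVP in the gas phase, in electronic energy, above the complex of the two partners.

Its place on the path leaves the state of the two forming bonds open. How far have they come in bond order at the transition state? At the transition state the two forming bonds stand, on average, at 30% of their change in bond order; under 40% counts as early and over 60% as late, so it is early; the per cent of the stretch measures something else, the place on the way. The path has a single stage.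

Then the atoms to look at are again C4 and C2, with O8 and C3. 77% of the way along the stretch of the path in which the bonds change, the electronic energy at B3LYP-D3(BJ)/def2-SVP in the gas phase lies 10.4 kcal/mol below the complex of the two partners; C4-C2 measures 1.68 Å (bond order 0.87), O8-C3 measures 1.77 Å (0.74).

The path goes on beyond the point at 77% of that stretch: the energy there is still 30.0 kcal/mol above the minimum at the product end of the path. The step has a -40.4 kcal/mol reaction energy at B3LYP-D3(BJ)/def2-SVP in the gas phase, in electronic energy, between the minima at the two ends of the path.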